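`C/[C:4](=[CH:8]/[C:2](C(F)(F)F)=[O:1])[O:5][C:9](=O)c1cccc(C#N)c1`

Let us start with what stands on the board. C4 carries a methyl group and the oxygen O5, and O5 is bonded to the acyl carbon C9, which bears a phenyl ring with a cyano group on it. C4 is double-bonded to C8, which carries one hydrogen. C8 is bonded to C2, and C2 bears a trifluoromethyl group and the carbonyl oxygen O1.

We write the step out in full: `C/[C:4](=[CH:8]/[C:2](C(F)(F)F)=[O:1])[O:5][C:9](=O)c1cccc(C#N)c1>>C[C:4](/[CH:8]=[C:2](/C(F)(F)F)[O:1][C:9](=O)c1cccc(C#N)c1)=[O:5]`.

Reading across, O1-C9 forms and O5-C9 breaks, so C9 passes from O5 to O1. In the same step C4-O5 rises to a double bond, O1-C2 drops to a single bond, C2-C8 rises to a double bond and C8-C4 drops to a single bond.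

The step drawn here, read from left to right, is a 1,5-shift of an acyl group between the two oxygens of an enol ester of a 1,3-dicarbonyl compound.

The saddle point and the minima on both sides are optimised at B3LYP-D3(BJ)/def2-SVP, and every other level is a single point on those geometries. How high is the barrier at the geometry's own level? What does each of the other levels give on these geometries? And how far does each of them stand from the geometry's own level?

For the numbers on the board, barriers are counted from the reactant at its lowest located minimum; unless something else is named they are given in electronic energy, in the gas phase, at B3LYP-D3(BJ)/def2-SVP. We begin with the geometry's own level, where the calculation finds a barrier in electronic energy above the reactant at its lowest located minimum at B3LYP-D3(BJ)/def2-SVP in the gas phase that comes to 15.8 kcal/mol. Beside it we write a barrier in electronic energy above the reactant at its lowest located minimum at B3LYP-D3(BJ)/def2-TZVP//B3LYP-D3(BJ)/def2-SVP in the gas phase that comes to 15.8 kcal/mol. The board then takes a barrier in electronic energy above the reactant at its lowest located minimum at M06-2X/6-311+G(d,p)//B3LYP-D3(BJ)/def2-SVP in the gas phase that comes to 19.8 kcal/mol. Of the three remaining single points, one carries a barrier in electronic energy above the reactant at its lowest located minimum at ωB97X-D/def2-SVP//B3LYP-D3(BJ)/def2-SVP in the gas phase that comes to 18.3 kcal/mol. The second carries a barrier in electronic energy above the reactant at its lowest located minimum at ωB97X-D/def2-TZVP//B3LYP-D3(BJ)/def2-SVP in the gas phase that comes to 18.3 kcal/mol. The third carries a barrier in electronic energy above the reactant at its lowest located minimum at ωB97X-D/6-311+G(d,p)//B3LYP-D3(BJ)/def2-SVP in the gas phase that comes to 18.1 kcal/mol.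

Now the two ends of the step, in the order we have just used. The geometry's own level has a 0.4 kcal/mol reaction energy in electronic energy between the separate, relaxed molecules of the two sides at B3LYP-D3(BJ)/def2-SVP in the gas phase. Beside it we write a 0.7 kcal/mol reaction energy in electronic energy between the separate, relaxed molecules of the two sides at B3LYP-D3(BJ)/def2-TZVP//B3LYP-D3(BJ)/def2-SVP in the gas phase. The board then takes a 0.0 kcal/mol reaction energy in electronic energy between the separate, relaxed molecules of the two sides at M06-2X/6-311+G(d,p)//B3LYP-D3(BJ)/def2-SVP in the gas phase. Of the three remaining single points, one carries a 0.1 kcal/mol reaction energy in electronic energy between the separate, relaxed molecules of the two sides at ωB97X-D/def2-SVP//B3LYP-D3(BJ)/def2-SVP in the gas phase. The second carries a 0.3 kcal/mol reaction energy in electronic energy between the separate, relaxed molecules of the two sides at ωB97X-D/def2-TZVP//B3LYP-D3(BJ)/def2-SVP in the gas phase. The third carries a 0.3 kcal/mol reaction energy in electronic energy between the separate, relaxed molecules of the two sides at ωB97X-D/6-311+G(d,p)//B3LYP-D3(BJ)/def2-SVP in the gas phase.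

That leaves the barrier at each single point, taken against the geometry's own level. We keep the same order. Set against B3LYP-D3(BJ)/def2-SVP, B3LYP-D3(BJ)/def2-TZVP//B3LYP-D3(BJ)/def2-SVP moves the barrier, counted from the reactant at its lowest located minimum, by 0.0 kcal/mol, which counts as about the same, both in electronic energy in the gas phase. Next on the board, set against B3LYP-D3(BJ)/def2-SVP, M06-2X/6-311+G(d,p)//B3LYP-D3(BJ)/def2-SVP raises the barrier, counted from the reactant at its lowest located minimum, by 4.0 kcal/mol, both in electronic energy in the gas phase. For the first of the remaining three, set against B3LYP-D3(BJ)/def2-SVP, ωB97X-D/def2-SVP//B3LYP-D3(BJ)/def2-SVP raises the barrier, counted from the reactant at its lowest located minimum, by 2.5 kcal/mol, both in electronic energy in the gas phase. For the second, set against B3LYP-D3(BJ)/def2-SVP, ωB97X-D/def2-TZVP//B3LYP-D3(BJ)/def2-SVP raises the barrier, counted from the reactant at its lowest located minimum, by 2.6 kcal/mol, both in electronic energy in the gas phase. And for the third, set against B3LYP-D3(BJ)/def2-SVP, ωB97X-D/6-311+G(d,p)//B3LYP-D3(BJ)/def2-SVP raises the barrier, counted from the reactant at its lowest located minimum, by 2.3 kcal/mol, both in electronic energy in the gas phase.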